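`COc1ccc([C@H:5]([CH:6]=[CH2:9])[S:1][C:8]#[N:3])cc1`

A para-methoxyphenyl ring, a vinyl group and the sulfur of a thiocyanate group all sit on one carbon, C5, in the reaction `COc1ccc([C@H:5]([CH:6]=[CH2:9])[S:1][C:8]#[N:3])cc1>>COc1ccc(/[CH:5]=[CH:6]\[CH2:9][N:3]=[C:8]=[S:1])cc1`. The step drawn here, read from left to right, is a [3,3]-sigmatropic rearrangement of an allylic cyanate or thiocyanate to an isocyanate or isothiocyanate.

What stands at each reacting atom in the reactant? C5 is a stereocentre, bearing one hydrogen, the aryl ring, S1 and C6. S1 links C5 to C8, and C8 is triply bonded to N3, a terminal nitrogen. C6 bears one hydrogen and is doubly bonded to C9, a methylene end. The methoxy group stands on the ring para to C5, outside the set of reacting atoms.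

Which atoms gain or lose a partner? Two bonds are involved: one forms and one breaks. N3-C9 forms, joining the nitrogen of the cyano group to the methylene end of the vinyl group. S1-C5 breaks, detaching the sulfur from the carbon that bears the aryl ring.

What ring do the reacting atoms make? At the saddle point, S1, C8, N3, C9, C6 and C5 form a ring of six atoms.

What is new in the product? C5-C6 rises to a double bond and C6-C9 drops to a single bond, and the stereocentre at C5 is gone. The new alkene is drawn with the aryl ring and C9 cis across C5-C6. C9 now bears N3 and two hydrogens. C8-S1 rises to a double bond and N3-C8 drops to a double bond, leaving C8 between the two heteroatoms and S1 terminal.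

Counted from the reactant at its lowest located minimum: electronic energies, gas phase, geometries from B3LYP-D3(BJ)/def2-SVP throughout. Between M06-2X/def2-TZVP and ωB97M-V/def2-TZVP this step's barrier moves by +1.2 kcal/mol: from 24.8 kcal/mol to 26.0 kcal/mol. That move has a median of -2.2 kcal/mol in its class (165 steps computed alike) and runs from -2.8 kcal/mol to -1.1 kcal/mol in eight of ten: this step lies over the upper end of that span. The barrier at M06-2X/def2-TZVP with the class's median added came within 1.1 kcal/mol of the barrier at ωB97M-V/def2-TZVP in eight of ten or more of these steps: allow for as much on a next step of the class. On this step itself 24.8 kcal/mol with the median added gives 22.6 kcal/mol, 3.4 kcal/mol from the 26.0 kcal/mol at ωB97M-V/def2-TZVP: outside that allowance.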